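Look at what sits at the reacting atoms in `CC(C)(C)[C:8]([C:4](C)=[CH2:2])=[N+:1]=[N-:9]>>CC(C)(C)[C:8]1=[C:4](C)[CH2:2][N:9]=[N:1]1`: C8 carries a tert-butyl group, its neighbour C4 carries a methyl group, and C2 is a methylene end with two hydrogens. The step drawn here, read from left to right, is a 1,5-electrocyclisation of a vinyldiazo compound to a 3H-pyrazole.

What is the reactant, then? It is an open chain with C8 at its centre: C4 is bonded to C8 on one side, and the diazo unit on the other, with N1 bonded to C8 and N9 at the end of the chain. As drawn, C2 and C4 share a double bond, C8 and N1 share a double bond, and C4 and C8 share a single bond. N1 carries the formal positive charge and N9 the formal negative charge. Neither C8 nor C4 bears a hydrogen. The two ends of the chain are C2 and N9, with C4, C8 and N1 lying between them.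

Which bonds change? Bond formation joins the two ends of the chain: C2-N9 forms. Nothing breaks, no hydrogen moves and no group leaves. C2-C4 drops to a single bond, C4-C8 rises to a double bond, and C8-N1 drops to a single bond.

What do you get? The new feature of the product is a neutral five-membered ring, closed by C2-N9. C8 still bears the tert-butyl group, C4 the methyl group, and C2 its two hydrogens, now as a ring methylene between C4 and N9.

On geometries from B3LYP-D3(BJ)/def2-SVP throughout: electronic energies in the gas phase, with barriers from the reactant at its lowest located minimum. This step's barrier is 26.8 kcal/mol at M06-2X/def2-TZVP and 23.6 kcal/mol at ωB97M-V/def2-TZVP: it moves by -3.2 kcal/mol. The 61 steps of its class computed alike show -3.4 kcal/mol in the median for that change, eight of ten between -3.8 kcal/mol and -3.0 kcal/mol: this step lies inside that span. In eight of ten or more of these steps the class's median, added to the barrier at M06-2X/def2-TZVP, gave the barrier at ωB97M-V/def2-TZVP to within 0.4 kcal/mol: on a next step of the class computed alike allow for that much. For this step the sum is 23.4 kcal/mol and the barrier at ωB97M-V/def2-TZVP 23.6 kcal/mol: 0.2 kcal/mol apart, within the allowance; without the median added the miss is 3.2 kcal/mol; this step is itself among the 61 steps counted.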